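Which groups sit on the reacting atoms of these two molecules, and which bonds change between them?

Look at the groups in the drawing: `COC(=O)[C:1]#[N+:3][N-:8]C.CO/[CH:5]=[CH:7]/C>>COC(=O)[C:1]1=[N:3][N:8](C)[C@H:7](C)[C@H:5]1OC`. The step drawn here, read from left to right, is a 1,3-dipolar cycloaddition of a nitrile imine to an alkene.

In the nitrile imine, C1 carries a methyl ester group through its carbonyl carbon and is joined by a triple bond to N3. N3 bears a formal positive charge. Its neighbour N8 bears a formal negative charge and a methyl group. The alkene is an enol ether: C5 carries a methoxy group and one hydrogen, C7 carries a methyl group and one hydrogen, and the methoxy and methyl groups are drawn trans across the double bond between C5 and C7.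

Two bonds form, C1-C5 and N8-C7. At the saddle point the reacting atoms form a ring of five atoms. C5-C7 drops to a single bond, and C1-N3 is drawn as a double bond in the product. The product carries no formal charges, and C5 and C7 are its two stereocentres, each drawn with a defined configuration.

Each barrier stands above the separated molecules; the level is B3LYP-D3(BJ)/def2-SVP throughout, and the kind of energy is electronic; every structure stays as optimised in the gas phase; a solvent model changes the energy alone. From the gas phase to a conductor-like polarizable continuum model of toluene this step's barrier goes from 4.8 kcal/mol to 5.8 kcal/mol: the change of medium shifts the barrier by +1.0 kcal/mol. With 217 steps of this class counted, the same change of medium shifts the barrier by +1.2 kcal/mol in the median, and by +0.8 kcal/mol to +1.7 kcal/mol in eight of ten; this step is one of the counted; it lies within that span. When a further step of the class is taken up, the barrier in the conductor-like model of toluene is estimated as the one in the gas phase plus 1.2 kcal/mol; the margin that goes with the estimate is 0.5 kcal/mol, the span's greatest distance from the median; the margin is on the shift alone, not on how true the continuum model is. This step's barrier by the rule is 4.8 kcal/mol plus 1.2 kcal/mol, which is 6.0 kcal/mol; in the conductor-like model of toluene the calculation finds 5.8 kcal/mol, so that 0.2 kcal/mol lies between the two, inside the margin; the barrier in the gas phase, left as it is, lies 1.0 kcal/mol from the value computed in the conductor-like model of toluene.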